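On seeing the structures, the forecaster pictured a four-centre exchange that would be costly. The structures themselves are quickly read. The reactants are the amine `C[N:9](C)[CH:5](C)C` and the amide `C[C:2](N)=[O:3]`, and the product is the single molecule `C[C@@:2](N)([O:3][CH:5](C)C)[N:9](C)C`. Between the drawn sides, N9-C2 forms, C5-O3 forms, C5-N9 breaks, and C2-O3 drops to a single bond. The reacting atoms make a ring of four atoms at the saddle point.

What did the forecaster build on this? The forecaster reasoned that a secondary carbon handed from nitrogen to oxygen inside so small a ring would have poor overlap between the breaking and the forming bond. It reasoned that the amide carbonyl group is stabilised by its own amino group, so that making the carbonyl carbon tetrahedral should cost a great deal. The forecaster judged the tertiary amine nitrogen a reluctant nucleophile toward that carbon. From these points it expected a high barrier. The forecaster argued that the product trades a double bond and a strong bond for weaker ones, so that it should lie above the reactants. The forecaster concluded that the transition state would be late. It expected the breaking bond at C5 to be stretched and the forming bond at C5 to be still fairly long.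

The RGD1 data set gives the saddle point and the energies: electronic energies at B3LYP-D3/TZVP in the gas phase, each side as the set optimised it, each molecule on its own. Ours, on the set's geometries, are the bond orders (Wiberg, IAO basis) and the IAO charges, at B3LYP-D3(BJ)/def2-SVP. The set assigned the saddle point to this reaction with a trained classifier, and it reports no path followed from it at a DFT level.

What has to be known before anything else is where the migrating carbon C5 stands between its two partners. The optimised saddle point has C5-N9 at 2.22 Å at the transition state. On that breaking bond, the forecast of 2.15 Å for C5-N9 is 0.07 Å shorter than the calculated value and counts as a hit. And the distance to the oxygen? The same structure shows C5-O3 at 2.21 Å. The forecast of 2.05 Å for C5-O3 is 0.16 Å shorter than the calculated value. The remaining contact of the ring is N9-C2 at 1.54 Å.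

Lengths alone do not say how much bonding there is, and the bond orders speak to that. The analysis finds C5-N9 with a bond order of 0.38 and C5-O3 with a bond order of 0.32, beside N9-C2 with a bond order of 0.84. The carbonyl bond appears as C2-O3 with a bond order of 1.14. How far has each bond come between the two sides? In shares of change, N9-C2 has made 84% of its change in bond order, and C5-O3 has made 34% of its change in bond order. For the bond that breaks, C5-N9 has made 61% of its change in bond order. Setting the two bonds at C5 side by side: at the transition state, C5-O3 is less advanced than C5-N9. On average the three forming and breaking bonds stand at 60% of their change in bond order at the transition state. As to the position of the saddle point, the blind forecast that the transition state would be late does not hold: this is a central transition state.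

How do the two sides compare in energy? The data set's energies yield a reaction energy that comes to 9.7 kcal/mol. For the way back there is a 63.5 kcal/mol reverse barrier above the product. How high is the forward climb? The calculation gives a 73.2 kcal/mol barrier above the separate reactants. On this height, the blind forecast of 49.0 kcal/mol for the barrier lies 24.2 kcal/mol under the calculated value.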